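How high is the barrier of this step, and which bonds change in it?

Start with the groups that sit on the reacting atoms, as the reaction draws them: `C[C:1](=O)[O:7]/[CH:8]=[CH:3]\[C:2](C1OCCO1)=[O:5]>>C[C:1](=O)[O:5]/[C:2](C1OCCO1)=[CH:3]\[CH:8]=[O:7]`. As drawn, from left to right, this step is a 1,5-shift of an acyl group between the two oxygens of an enol ester of a 1,3-dicarbonyl compound.

Take the reactant from its acetyl end. C1 is the carbonyl carbon of the acetyl group: it bears a methyl group and a doubly bonded oxygen, and its remaining bond goes to O7. O7 links C1 to C8, and this makes O7 the ester oxygen on the enol carbon. C8 carries one hydrogen and a double bond to C3. C3 carries one hydrogen as well, and a single bond joins it to C2. C2 is a ketone carbon, with a double bond to O5. The remaining bond of C2 goes to a ring of five atoms, three carbons and two oxygens. The ring is attached through its carbon between the two oxygens, an acetal carbon. None of the ring's bonds forms or breaks, and the methyl group stays as drawn.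

Six bonds change in this step. One forms and one breaks: O5-C1 is the new bond, and O7-C1 breaks. C1 exchanges one oxygen for the other, and the acetyl group stays whole. The other four bonds lie along the chain of O5, C2, C3, C8 and O7, and each changes its order. O5-C2 drops to a single bond. C2-C3 rises to a double bond. C3-C8 drops to a single bond. C8-O7 rises to a double bond.

In the product, `C[C:1](=O)[O:5]/[C:2](=[CH:3]\[CH:8]=[O:7])C1OCCO1`, O5 is now the ester oxygen, C2 is an enol carbon that bears the ring, and C8 is an aldehyde carbon with O7 as its carbonyl oxygen.

B3LYP-D3(BJ)/def2-SVP for energies, geometries and harmonic frequencies alike, an ideal gas at 298.15 K and 1 atm; in this class one molecule passes through the saddle point, and barriers count from the reactant at its lowest located minimum. Added here are the changes in zero-point energy and thermal enthalpy and the entropy term, which is minus the temperature times the change in entropy. In electronic energy 15.4 kcal/mol, in free energy 16.1 kcal/mol: this reaction's correction comes to +0.7 kcal/mol. One molecule keeps its translation and nearly all its rotation: the entropy term alone comes to +2.0 kcal/mol. Over 213 counted reactions of the class: a median of +0.7 kcal/mol, -0.2 kcal/mol to +1.6 kcal/mol for four in five; here it lies inside that range. For a further reaction of the class: its electronic barrier plus 0.7 kcal/mol, margin 0.9 kcal/mol: enough in at least four of five counted reactions. Here: 15.4 kcal/mol plus 0.7 kcal/mol makes 16.1 kcal/mol, against 16.1 kcal/mol computed: 0.0 kcal/mol apart, inside the margin.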